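Start from the drawing, `C=C(O[C:9](C)=[O:5])[CH:6](C)[OH:8]>>C=C(O[CH:9](C)[OH:5])[C:6](C)=[O:8]`: C6 carries a methyl group, H6 and the hydroxyl oxygen O8, and C9 carries a methyl group and the carbonyl oxygen O5. This step is classed by the bonds that change in it: a carbon-hydrogen bond forms, a hydrogen-oxygen bond forms, a carbon-hydrogen bond breaks, a hydrogen-oxygen bond breaks, a carbon-oxygen single bond becomes a double bond and a carbon-oxygen double bond becomes a single bond; the other members are steps that start from one molecule, taken from two public data sets and computed anew, that share this pattern. For the class it counts which bonds change and which of them share an atom, nothing else in the molecule; no member has more than 10 non-hydrogen atoms.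

The reactant is an enol acetate with a secondary alcohol next door. Its central alkene carbon carries a methylene end, the ester oxygen and C6, and H8 sits on O8. C9 is the ester carbonyl carbon, bound to that same ester oxygen, so C6 and C9 are linked through the alkene carbon and the ester oxygen. Two hydrogens change partners here. On the alcohol side, C6-H6 breaks, O8-H8 breaks, and C6-O8 rises to a double bond. On the ester side, C9-H6 forms, O5-H8 forms, and C9-O5 drops to a single bond. At the saddle point the reacting atoms C9, H6, C6, O8, H8 and O5 form a ring of six atoms. What's new in the product: C6 is now a ketone carbon, and C9 is a hemiacetal carbon bearing the former H6 and a hydroxyl group.

Both barriers count from the minimum at the reactant end of the path, at B3LYP-D3(BJ)/def2-SVP in the gas phase, with geometries and harmonic frequencies of that level; in this class one molecule passes through the saddle point. No vibration is ever at rest; what all of them keep at absolute zero is the zero-point energy, and its change enters the barrier. -4.4 kcal/mol: that is the correction of this step, whose barrier is 46.1 kcal/mol in electronic energy and 41.7 kcal/mol with zero-point energy. In the 76 steps counted for this class the median correction is -4.2 kcal/mol, four in five from -5.1 kcal/mol to -3.3 kcal/mol; this step's correction lies inside that range. An estimate for a further step of the class: its electronic barrier with 4.2 kcal/mol taken off, give or take 0.9 kcal/mol; at least four counted steps in five bear that out. Here: 41.9 kcal/mol with the median correction, 41.7 kcal/mol by the calculation: 0.2 kcal/mol apart, inside the margin.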